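For the step `CO[C@@H:4]1[CH:3]=[C:2](CC#N)[C:1]1=O>>CO/[CH:4]=[CH:3]/[C:2](CC#N)=[C:1]=O`, how high is the barrier, and where on the path does the transition state lie?

The drawn reactant has a four-membered ring of the carbon atoms C1, C2, C3 and C4. C1 is the carbonyl carbon of the ring and carries the oxygen outside it. Its two ring neighbours differ. C2, on one side, carries the cyanomethyl group and is joined by the ring double bond to C3, which bears a hydrogen beside its two ring bonds. C4, on the other side, is the saturated ring carbon: it carries the methoxy group and a hydrogen, and it is a stereocentre. The cyano group stands one methylene away from C2 and is attached to no reacting atom. The methoxy oxygen is bonded directly to C4, an end of the bond that goes. On the right of the arrow the ring is gone: a chain runs from the methoxy group through C4 and C3 to C2 and on to C1, and the double bond C3-C4 is drawn with the methoxy group trans to C2.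

Comparing the two sides, no new bond forms and one bond breaks, C1-C4. C1-C2 rises to a double bond, C3-C4 rises to a double bond, and C2-C3 drops to a single bond.

As drawn, from left to right, this step is an electrocyclic ring opening of a cyclobutenone to a vinylketene.

What would one expect from these structures alone? The forecaster reasoned that the methoxy group would rotate outward at C4 on opening. It argued that outward rotation would suit a donor, whose lone pair should conjugate with the forming enol ether double bond. The cyanomethyl group was expected to behave as a weakly withdrawing alkyl substituent and to change little. The forecaster concluded that the barrier should sit somewhat below those of plain cyclobutenones. The forecaster reasoned that a concerted pericyclic course with a nearly balanced energy change would place the transition state at a central position. It thought that bond cleavage and electronic reorganisation would run in a single stage, with no intermediate.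

Now the path itself. The level is B3LYP-D3(BJ)/def2-SVP in the gas phase and the energies are given in electronic energy, unless something else is named; a barrier is counted from the minimum at the reactant end of the path. By bond order is meant the Wiberg bond order in the IAO basis, by charge the IAO charge. The bond to watch is C1-C4, the one bond lost in this step, and at each point its length and bond order are what to read. At 3% of the stretch of the path in which the bonds change the electronic energy at B3LYP-D3(BJ)/def2-SVP in the gas phase is 8.3 kcal/mol above the minimum at the reactant end of the path, with C1-C4 at 1.65 Å (bond order 0.83).

Where along this stretch does the saddle point stand? The transition state lies at 53% of the stretch of the path in which the bonds change. What of the breaking bond on the same scale? C1-C4 reaches half of its change at 50% of that stretch. The blind forecast that the transition state would be central holds: judged by how far the bond changes have come, the transition state is central.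

Now the height of that saddle point, which the question asked for. The calculation arrives at a barrier in electronic energy above the minimum at the reactant end of the path at B3LYP-D3(BJ)/def2-SVP in the gas phase that comes to 22.7 kcal/mol. Beside it stands a barrier in electronic energy above the minimum at the reactant end of the path at ωB97M-V/def2-TZVP//B3LYP-D3(BJ)/def2-SVP in the gas phase that comes to 27.1 kcal/mol. The blind forecast of 26.0 kcal/mol for the barrier in electronic energy above the minimum at the reactant end of the path at B3LYP-D3(BJ)/def2-SVP in the gas phase came out 3.3 kcal/mol too high. Turning to the shape of the path, the blind forecast that the path would run in one stage holds: the path runs in one stage.

Past the saddle point the same bond is read once more. At 76% of the stretch of the path in which the bonds change the electronic energy at B3LYP-D3(BJ)/def2-SVP in the gas phase is 15.2 kcal/mol above the minimum at the reactant end of the path, with C1-C4 at 2.32 Å (bond order 0.15). The point at 76% of that stretch is not the path's end: its energy stands 19.7 kcal/mol above the minimum at the product end of the path. For the step as drawn, the calculation finds a reaction energy in electronic energy between the minima at the two ends of the path at B3LYP-D3(BJ)/def2-SVP in the gas phase that comes to -4.5 kcal/mol.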